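What actually happens to this four-membered ring when it opens, and how high is the climb?

Start with the bonds that have to change, and read them off the reaction as drawn, with the reacting atoms labelled: `O=[N+]([O-])c1ccc([C:2]2=[CH:9][C:5](=O)[C@H:4]2F)cc1>>O=[N+]([O-])c1ccc(/[C:2]([CH:9]=[C:5]=O)=[CH:4]\F)cc1`. C5-C4 breaks. C5-C9 rises to a double bond. C2-C4 rises to a double bond. C9-C2 drops to a single bond. That makes four bonds on the list: one is lost outright, and three change their order.

As drawn, from left to right, this step is an electrocyclic ring opening of a cyclobutenone to a vinylketene.

Now take the two structures one at a time, slowly. On the left stands `O=[C:5]1[CH:9]=[C:2](c2ccc([N+](=O)[O-])cc2)[C@@H:4]1F`. Its ring has four atoms. Going round it, you meet C2, C9, C5 and C4. C5 carries the carbonyl oxygen. C4 carries the fluorine and a hydrogen, and it is drawn with a defined configuration. C9 carries a hydrogen. C2 carries the nitrophenyl group, and C2 and C9 share the double bond of the ring.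

On the right stands `O=[C:5]=[CH:9]/[C:2](=[CH:4]/F)c1ccc([N+](=O)[O-])cc1`, an open chain. Follow it from the oxygen: through C5 to C9, then on to C2, and from C2 to C4, which keeps its fluorine. C5 now has two double bonds, one to oxygen and one to C9. C2 keeps the nitrophenyl group. The nitro group and the benzene ring look the same on both sides, and none of their bonds is on the list.

Four questions are open. How high is the barrier on the way from left to right? Where along the path does the transition state lie? Does the path run in one stage or in several? And how do the two ends compare in energy?

We need two conventions for the answers. For the energies, barriers are counted from the minimum at the reactant end of the path; unless something else is named they are given in electronic energy, in the gas phase, at B3LYP-D3(BJ)/def2-SVP. For the bonds, the bond orders are of Wiberg's kind, in the IAO basis.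

The bond to keep your eye on is C5-C4, which joins the carbonyl carbon to the carbon bearing the fluorine. In the calculation, at 25% of the stretch of the path in which the bonds change the electronic energy at B3LYP-D3(BJ)/def2-SVP in the gas phase is 12.7 kcal/mol above the minimum at the reactant end of the path, with C5-C4 at 1.75 Å (bond order 0.77).

Now go to the top of the climb. The step has to cross a barrier in electronic energy above the minimum at the reactant end of the path at B3LYP-D3(BJ)/def2-SVP in the gas phase that comes to 22.0 kcal/mol. Next to it stands a barrier in electronic energy above the minimum at the reactant end of the path at ωB97M-V/def2-TZVP//B3LYP-D3(BJ)/def2-SVP in the gas phase that comes to 25.7 kcal/mol.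

Where does that summit stand along the path? The transition state lies at 58% of the stretch of the path in which the bonds change, and judged by how far the bond changes have come, the transition state is central.

And where does the breaking bond reach its midpoint? C5-C4 is half changed at 54% of the stretch of the path in which the bonds change.

Does the path divide into stages? The path runs in one stage.

Now cross to the far side of the transition state, and look once more at the bond between the carbonyl carbon and the carbon bearing the fluorine. Here, at 74% of the stretch of the path in which the bonds change the electronic energy at B3LYP-D3(BJ)/def2-SVP in the gas phase is 18.1 kcal/mol above the minimum at the reactant end of the path, with C5-C4 at 2.26 Å (bond order 0.20). At 74% of that stretch the path is not yet at its end: the energy there lies 19.3 kcal/mol above the minimum at the product end of the path. The step comes with a -1.2 kcal/mol reaction energy in electronic energy between the minima at the two ends of the path at B3LYP-D3(BJ)/def2-SVP in the gas phase.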